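Take your seats and start at the reactant end of the path, where every bond stands as drawn on the left of the arrow. You have two partners. One is `[CH2:5]=[N+:3]([O-:2])c1ccccc1`: N3 carries a phenyl ring, a double bond to the methylene carbon C5 and a single bond to O2; N3 bears a formal positive charge and O2 a formal negative one. The other is `[CH:8]#[C:7]c1cccc(Cl)c1`: a triple bond joins C7 and C8, C7 carries the ring with the chlorine, and C8 carries a hydrogen. With labels on the reacting atoms, the whole step is drawn like this: `c1ccc([N+:3](=[CH2:5])[O-:2])cc1.Clc1cccc([C:7]#[CH:8])c1>>Clc1cccc([C:7]2=[CH:8][O:2][N:3](c3ccccc3)[CH2:5]2)c1`. The step drawn here, read from left to right, is a 1,3-dipolar cycloaddition of a nitrone to an alkyne.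

Now read the right-hand side atom by atom. C5 is bonded to C7 and O2 is bonded to C8, so two bonds form: C5-C7 and O2-C8. Walk around the new ring: O2, N3, C5, C7, C8, and you are back at O2, so the ring has five atoms. C5-N3 drops to a single bond, and C7-C8 is drawn as a double bond on this side. The phenyl ring stays on N3, and the ring with the chlorine stays on C7.

Let us fix the terms. The level is B3LYP-D3(BJ)/def2-SVP in the gas phase, the energies are given in electronic energy and a barrier is counted from the complex of the two partners, unless something else is named. Also, by bond order is meant the Wiberg bond order in the IAO basis, by charge the IAO charge.

You have a few things to settle along this path, and you can take them in turn. Where does the transition state lie? 40% of the stretch of the path in which the bonds change lies before the transition state. At that saddle point, the atoms to watch are C5 with C7 and O2 with C8. 40% into the stretch of the path in which the bonds change, the electronic energy at B3LYP-D3(BJ)/def2-SVP in the gas phase stands at 15.6 kcal/mol above the complex of the two partners; C5-C7 is 2.26 Å long (bond order 0.30), O2-C8 is 2.06 Å long (0.34). The calculation puts this climb at a 15.6 kcal/mol barrier above the complex of the two partners, in electronic energy at B3LYP-D3(BJ)/def2-SVP in the gas phase. A second energy for the same saddle point is a 17.9 kcal/mol barrier above the complex of the two partners, in electronic energy at ωB97M-V/def2-TZVP//B3LYP-D3(BJ)/def2-SVP in the gas phase.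

How much of their change in bond order have the two new bonds made there? The two forming bonds have made 30% of their change in bond order at the transition state, on average: by that measure (under 40% early, over 60% late) it is early; where it lies on the way, in per cent of the stretch, is another measure. Which of the two new bonds has come further at the saddle point? At the transition state, O2-C8 and C5-C7 are about equally far along. And over the whole stretch, do C5-C7 and O2-C8 change one after the other? Along the path C5-C7 and O2-C8 change together. Taking each bond on its own, C5-C7 reaches half of its change at 54% of the stretch of the path in which the bonds change, and O2-C8 reaches half of its change at 55% of that stretch. The path runs in one stage.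

Now take C5 with C7 and O2 with C8 once more, this time beyond the saddle point. 99% into the stretch of the path in which the bonds change, the electronic energy at B3LYP-D3(BJ)/def2-SVP in the gas phase stands at 33.5 kcal/mol below the complex of the two partners; C5-C7 is 1.55 Å long (bond order 0.96), O2-C8 is 1.40 Å long (1.02). Note that the point at 99% of that stretch is not the path's end: its energy stands 12.0 kcal/mol above the minimum at the product end of the path. The whole step comes to a reaction energy of -45.5 kcal/mol between the minima at the two ends of the path, in electronic energy at B3LYP-D3(BJ)/def2-SVP in the gas phase.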